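`Clc1cccc([C:3]2=[CH:8][C@H:11]3[CH:4]=[CH:6][C@@H:7]2[CH2:1][CH2:2]3)c1`

Start with what stands on the reacting atoms. C3 carries the chlorophenyl group, whose chlorine is meta to the bond into C3. Every other labelled carbon carries only hydrogen: one each on C8, C4, C6, C7 and C11, two each on C1 and C2. Written out, the step is `Clc1cccc([C:3]2=[CH:8][C@H:11]3[CH:4]=[CH:6][C@@H:7]2[CH2:1][CH2:2]3)c1>>Clc1cccc(-[c:3]2[cH:8][cH:11][cH:4][cH:6][cH:7]2)c1.[CH2:1]=[CH2:2]`.

Now the skeleton of the reactant. C7 and C11 are the bridgeheads, and three two-carbon bridges join them: C3 and C8 with their double bond, C6 and C4 with theirs, and the saturated pair C1 and C2. Any two bridges plus the bridgeheads make a six-membered ring. C3 is bonded to C7 and C8 is bonded to C11, so the aryl-bearing end of the first bridge stands next to C7.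

The product side says which bridge goes. C1 and C2 leave as ethene, and the six carbons C3, C8, C11, C4, C6 and C7 remain as a second aryl ring, still with the chlorophenyl group on C3. Two bonds break, C11-C2 and C7-C1. Nothing forms between atoms that were unbonded: every other change is a change of order on a bond already drawn. As drawn, C7 and C11 each hold four single bonds in the reactant; in the product each holds its hydrogen and two ring bonds. All six ring bonds of the product are drawn alike.

How high is the saddle point between these structures?

No structure was relaxed in a solvent: each number there rests on single points at the gas-phase geometries and is set against the gas phase; energies are electronic, at B3LYP-D3(BJ)/def2-SVP, the barrier counted from the minimum at the reactant end of the path; 0.5 kcal/mol or less counts as about the same. The calculation gives a barrier of 29.4 kcal/mol in the gas phase. For acetonitrile, the conductor-like model lowers the barrier by 0.5 kcal/mol; SMD raises it by 0.2 kcal/mol: both count as about the same as in the gas phase. For toluene, the conductor-like model lowers the barrier by 0.3 kcal/mol; SMD raises it by 0.5 kcal/mol: both count as about the same as in the gas phase. Between the two solvents in the conductor-like model the barrier differs by 0.2 kcal/mol, which counts as about the same. The charges are IAO charges. The labelled atoms are the eight carbons of the bicyclic core, namely the bridgeheads C7 and C11, the alkene carbons C3, C8, C4 and C6, and the methylene carbons C1 and C2, and at them C11-C2 and C7-C1 break, C1-C2 rises to a double bond, C11-C8, C11-C4, C3-C7 and C7-C6 gain double-bond character, and C8-C3 and C6-C4 give up double-bond character. The labelled atoms bear about as much charge, whatever its sign, at the transition state as at the reactant end of the path. In every 100 steps computed alike whose labelled atoms bear about as much charge, signs aside, at the transition state, acetonitrile in the conductor-like model lowers the barrier in 51, raises it in 16 and leaves it about the same in 33: this step belongs to the 33 with about the same barrier; in SMD acetonitrile leaves this step's barrier about the same.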